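`O=[C:6]1CC[N:4]1[CH3:7]`

A: The ring in which the bonds change has three atoms at the saddle point: N4, C7 and H7. H7 starts on the methyl carbon C7 and ends on the neighbouring nitrogen.
B: Show me both ends.
A: The reactant is `O=[C:6]1CC[N:4]1[CH3:7]`, a four-membered ring that holds N4 and the carbonyl carbon C6, with the methyl group on N4. The product is `O=[C:6]1CC[NH+:4]1[CH2-:7]`. In the same step N4-H7 forms and C7-H7 breaks.
B: In the product as drawn, N4 bears a formal positive charge and C7 a formal negative charge. Nothing leaves the molecule. How high is the climb, and from where is it counted?
A: The convention comes now: energies are given in electronic energy at B3LYP-D3(BJ)/def2-SVP in the gas phase, unless something else is named, and a barrier is counted from the minimum at the reactant end of the path. The geometries were optimised there, the saddle point's and those of the minima on both sides. For the climb the calculation gives a 99.3 kcal/mol barrier in electronic energy above the minimum at the reactant end of the path at B3LYP-D3(BJ)/def2-SVP in the gas phase.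
B: And the charge-separated product, where does it lie against the reactant?
A: The calculation gives a reaction energy of 80.4 kcal/mol in electronic energy between the minima at the two ends of the path at B3LYP-D3(BJ)/def2-SVP in the gas phase.
B: A barrier is always a barrier at some level. How much does this one move when the level changes? Begin with the same functional, stripped of its dispersion term.
A: That single point yields a 99.9 kcal/mol barrier in electronic energy above the minimum at the reactant end of the path at B3LYP/def2-SVP//B3LYP-D3(BJ)/def2-SVP in the gas phase. Put as a shift, at B3LYP-D3(BJ)/def2-SVP, in electronic energy, the D3(BJ) dispersion term moves the barrier, counted from the minimum at the reactant end of the path, by 0.6 kcal/mol, which counts as about the same.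
B: Next a different functional with the triple-zeta basis set. Which way does the number go?
A: The calculation gives a 96.6 kcal/mol barrier in electronic energy above the minimum at the reactant end of the path at M06-2X/def2-TZVP//B3LYP-D3(BJ)/def2-SVP in the gas phase. Against the geometry's own level, going from B3LYP-D3(BJ)/def2-SVP to M06-2X/def2-TZVP//B3LYP-D3(BJ)/def2-SVP, in electronic energy in the gas phase, lowers the barrier, counted from the minimum at the reactant end of the path, by 2.7 kcal/mol.
B: Does the reaction energy change as well?
A: There the calculation gives a reaction energy of 78.0 kcal/mol in electronic energy between the minima at the two ends of the path at M06-2X/def2-TZVP//B3LYP-D3(BJ)/def2-SVP in the gas phase.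
B: And the third functional, same triple-zeta basis set?
A: Its reaction energy comes out as a reaction energy of 77.5 kcal/mol in electronic energy between the minima at the two ends of the path at ωB97M-V/def2-TZVP//B3LYP-D3(BJ)/def2-SVP in the gas phase. For the climb the calculation gives a 95.3 kcal/mol barrier in electronic energy above the minimum at the reactant end of the path at ωB97M-V/def2-TZVP//B3LYP-D3(BJ)/def2-SVP in the gas phase.
B: And the shift?
A: According to the calculation, going from B3LYP-D3(BJ)/def2-SVP to ωB97M-V/def2-TZVP//B3LYP-D3(BJ)/def2-SVP, in electronic energy in the gas phase, lowers the barrier, counted from the minimum at the reactant end of the path, by 3.9 kcal/mol.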